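Let us put the step on the board and simply read it: `CC(C)[C:4](=[O:2])[C@@:3]([O-:6])([OH:7])[CH:1]1CCCC1>>CC(C)[C@@:4]([O-:2])([C:3](=[O:6])[OH:7])[CH:1]1CCCC1`. On the left, C4 is a carbonyl carbon, double-bonded to O2 and carrying an isopropyl group. Next to it stands C3, which holds the negatively charged O6, the hydroxyl oxygen O7 and, through C1, a cyclopentyl group. On the right, the cyclopentyl group is bonded to C4 through C1, O2 carries the negative charge, and C3 is the carbon of a carboxylic acid, with O6 as its carbonyl oxygen and O7 as its hydroxyl.

As drawn, from left to right, this step is a 1,2-shift of a carbon group in the hydroxide adduct of an aliphatic 1,2-diketone, the migration step of the benzilic acid rearrangement.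

So C3-C1 breaks and C1-C4 forms in the same step, C4-O2 drops to a single bond, and O6-C3 rises to a double bond. Now for our questions. How high is the saddle point between these two minima? When we say "the barrier", which number do we mean? How far does that number move when we change the level of theory, and how far when we change the surrounding continuum?

We need a convention on the board, so we write it down: what follows is electronic energy at ωB97M-V/def2-TZVP on geometries from B3LYP-D3(BJ)/ma-def2-SVP (with p functions on hydrogen) in a conductor-like polarizable continuum model of water, with each barrier counted from the minimum at the reactant end of the path, wherever nothing else is named; the geometries were optimised in that medium too. For this step the calculation gives a 22.4 kcal/mol barrier at ωB97M-V/def2-TZVP//B3LYP-D3(BJ)/ma-def2-SVP (with p functions on hydrogen) in a conductor-like polarizable continuum model of water, in electronic energy, above the minimum at the reactant end of the path.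

One saddle point, several levels: what does each of them give?

On the geometries optimised at B3LYP-D3(BJ)/ma-def2-SVP (with p functions on hydrogen), the saddle point's and those of the minima on both sides, the barrier in electronic energy above the minimum at the reactant end of the path in a conductor-like polarizable continuum model of water comes to 18.3 kcal/mol at B3LYP-D3(BJ)/ma-def2-SVP (with p functions on hydrogen), 16.3 kcal/mol at B3LYP-D3(BJ)/def2-TZVP, 21.1 kcal/mol at M06-2X/def2-TZVP, 17.3 kcal/mol at PBE0-D3(BJ)/def2-TZVP and 22.4 kcal/mol at ωB97M-V/def2-TZVP.

What does the surrounding continuum do to the barrier? We take three media in turn. Going from the gas phase to a conductor-like polarizable continuum model of dichloromethane at B3LYP-D3(BJ)/ma-def2-SVP (with p functions on hydrogen), both on the geometries optimised in a conductor-like polarizable continuum model of water, in electronic energy, raises the barrier, counted from the minimum at the reactant end of the path, by 4.6 kcal/mol. Next in our series, going from the gas phase to a conductor-like polarizable continuum model of acetonitrile at B3LYP-D3(BJ)/ma-def2-SVP (with p functions on hydrogen), both on the geometries optimised in a conductor-like polarizable continuum model of water, in electronic energy, raises the barrier, counted from the minimum at the reactant end of the path, by 5.1 kcal/mol. And for the third one, going from the gas phase to a conductor-like polarizable continuum model of water at B3LYP-D3(BJ)/ma-def2-SVP (with p functions on hydrogen), both on the geometries optimised in a conductor-like polarizable continuum model of water, in electronic energy, raises the barrier, counted from the minimum at the reactant end of the path, by 5.2 kcal/mol.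

Where does the step lead? The calculation yields a -3.1 kcal/mol reaction energy at B3LYP-D3(BJ)/ma-def2-SVP (with p functions on hydrogen) in a conductor-like polarizable continuum model of water, in electronic energy, between the minima at the two ends of the path. The path closes with a -4.6 kcal/mol reaction energy at ωB97M-V/def2-TZVP//B3LYP-D3(BJ)/ma-def2-SVP (with p functions on hydrogen) in a conductor-like polarizable continuum model of water, in electronic energy, between the minima at the two ends of the path.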